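We begin with what the forecaster could see: the structures, the bonds that change, the level and the medium. It could see no number from the calculation. We put the step on the board: `C[c:9]1[n:11][cH:10][cH:1][n:4][n:5]1.CC(C)[C:2](C)=[CH2:3]>>CC(C)[C@:2]1(C)[C@H:1]2[CH:10]=[N:11][C@:9](C)([N:5]=[N:4]2)[CH2:3]1`.

The step drawn here, read from left to right, is a Diels-Alder reaction of an azine with an alkene. Partner A is `C[c:9]1[n:11][cH:10][cH:1][n:4][n:5]1`, which bears C1, N4, N5, C9, C10 and N11, and partner B is `[CH2:3]=[C:2](C)C(C)C`, which bears C2 and C3.

Let us read the drawing. Partner A is a six-membered ring with three nitrogens. N4 and N5 are neighbours, N11 lies between C9 and C10, C1 is joined to N4 and C10, and C9 carries a methyl group. Partner B has a terminal methylene, C3, double-bonded to C2, and C2 carries a methyl and an isopropyl group. Two bonds form, C9-C3 and C1-C2, and they span the ring across C9 and C1. C3-C2 drops to a single bond, while N5-N4 and N11-C10 each rise to a double bond.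

Now we follow the forecaster. The terminal methylene C3 should be the nucleophilic end of partner B. The forecaster mistook C9 for the most electrophilic carbon of the ring, which in this triazine is C10. The forecaster expected C9-C3 to be the shorter of the two contacts. The forecaster expected C1-C2 to stay long because C2 would have to bear a methyl and an isopropyl group. The forecaster argued that those groups and the loss of the intact ring would push the barrier up, and that the match of donor and acceptor would pull it down. The forecaster concluded that both new bonds would still be long and that the transition state would be early.

We turn to the calculation and to the path itself. The path runs in one stage.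

For the new bond at C9 the optimised structures show a C9-C3 distance of 1.56 Å at the product end of the path and a C9-C3 distance of 2.06 Å at the transition state. The forecast of 2.20 Å for C9-C3 was 0.14 Å too long, which counts as a hit.

For the new bond at C1 they show a C1-C2 distance of 1.59 Å at the product end of the path and a C1-C2 distance of 2.21 Å at the transition state. The forecast of 2.80 Å for C1-C2 was 0.59 Å too long.

How far have these bonds come? The bond orders are of Wiberg's kind, in the IAO basis and the charges are IAO charges, at B3LYP-D3(BJ)/def2-SVP. We read a C9-C3 bond order of 0.46 at the transition state and a C1-C2 bond order of 0.37. C9-C3 stands at 48% of its change in bond order, and C1-C2 stands at 40% of its change in bond order. The two forming bonds have made 44% of their change in bond order on average, and the calculation adds a synchronicity of 0.91 at the transition state. The blind forecast that the transition state would be early does not hold: this is a central transition state.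

The bonds of the old framework are on the move as well: we find an N5-N4 bond order of 1.64 at the transition state, an N11-C10 bond order of 1.64 and a C3-C2 bond order of 1.41. What about charge between the two molecules? Partner A has taken up 0.13 e of charge at the transition state, and partner B has given up 0.13 e of charge at the transition state.

Now we need energies. Energies are given in free energy (harmonic, 1 M) at ωB97M-V/def2-TZVP//B3LYP-D3(BJ)/def2-SVP in the gas phase, unless something else is named, and a barrier is counted from the complex of the two partners. What does it cost to bring each molecule into its shape at the top of the path? The electronic distortion energy of partner A at B3LYP-D3(BJ)/def2-SVP in the gas phase, 27.6 kcal/mol, is larger than that of partner B, 16.3 kcal/mol. Against that cost stands an electronic interaction energy of -25.3 kcal/mol between the two distorted partners at the transition state at B3LYP-D3(BJ)/def2-SVP in the gas phase.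

Across the whole step the calculation has a reaction energy in free energy (harmonic, 1 M) between the minima at the two ends of the path at ωB97M-V/def2-TZVP//B3LYP-D3(BJ)/def2-SVP in the gas phase that comes to -0.5 kcal/mol.

How high is the top of the path? The barrier in free energy (harmonic, 1 M) above the complex of the two partners in the gas phase, always with the saddle point and the minima on both sides as optimised at B3LYP-D3(BJ)/def2-SVP, comes to 31.0 kcal/mol at B3LYP-D3(BJ)/def2-SVP, 35.1 kcal/mol at B3LYP/6-31G(d), 33.5 kcal/mol at B3LYP-D3(BJ)/def2-TZVP, 31.0 kcal/mol at M06-2X/6-311+G(d,p) and 32.9 kcal/mol at ωB97M-V/def2-TZVP. The blind forecast of 26.0 kcal/mol for the barrier in free energy (harmonic, 1 M) above the complex of the two partners at ωB97M-V/def2-TZVP//B3LYP-D3(BJ)/def2-SVP in the gas phase was 6.9 kcal/mol too low.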